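What happens to the bonds in the step below, what does its barrier come to in two kinds of calculation on one set of geometries, where does it stand in its class, and what is to be allowed for on a next step of that class?

In `O=[N+]([O-])c1ccc([C@@:2]2(C(F)(F)F)[CH2:5][C:3](=O)[O:4]2)cc1>>O=[C:3]=[O:4].O=[N+]([O-])c1ccc([C:2](C(F)(F)F)=[CH2:5])cc1` the bonds that have to break are C5-C3 and C2-O4, and the bonds that gain order are C5-C2 and O4-C3. The step drawn here, read from left to right, is a loss of carbon dioxide from a beta-lactone ([2+2] cycloreversion to an alkene).

The reactant `O=[C:3]1[CH2:5][C@@:2](c2ccc([N+](=O)[O-])cc2)(C(F)(F)F)[O:4]1` holds a four-membered ring of C2, C5, C3 and O4. C3 is the carbonyl carbon of the lactone: it carries an exocyclic oxygen by a double bond and is singly bonded to the ring oxygen O4 and to the methylene carbon C5. O4 links C3 to C2. C5 bears two hydrogens besides its bonds to C2 and C3. C2 is a stereocentre as drawn, with four different neighbours: O4, C5, the carbon of a trifluoromethyl group and a carbon of a benzene ring. That benzene ring carries a nitro group para to C2, with a formal plus charge on nitrogen and a formal minus charge on one of its oxygens.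

C5-C3 breaks and C2-O4 breaks, so the ring opens at two opposite sides and two molecules result. O4-C3 rises to a double bond, and C3 now bears two double bonds to oxygen in `O=C=O`. C5-C2 rises to a double bond in `[CH2:5]=[C:2](c1ccc([N+](=O)[O-])cc1)C(F)(F)F`, an alkene with C5 as its methylene end and with the trifluoromethyl group and the nitrophenyl ring on C2. The stereocentre at C2 is gone.

Both barriers are electronic energies in the gas phase, counted from the reactant at its lowest located minimum, on geometries from B3LYP-D3(BJ)/def2-SVP. At B3LYP/def2-SVP this step's barrier is 40.8 kcal/mol, at B3LYP-D3(BJ)/def2-SVP 39.8 kcal/mol: a move by -1.0 kcal/mol. In its class, 167 steps computed alike, the same change comes to -0.8 kcal/mol in the median and to between -1.3 kcal/mol and -0.5 kcal/mol in eight of ten: this step lies inside that span. In eight of ten or more of these steps the class's median, added to the barrier at B3LYP/def2-SVP, gave the barrier at B3LYP-D3(BJ)/def2-SVP to within 0.5 kcal/mol: on a next step of the class computed alike allow for that much. For this step the sum is 40.0 kcal/mol and the barrier at B3LYP-D3(BJ)/def2-SVP 39.8 kcal/mol: 0.2 kcal/mol apart, within the allowance; taken as it is, the barrier at B3LYP/def2-SVP misses that at B3LYP-D3(BJ)/def2-SVP by 1.0 kcal/mol; this step is one of the 167 steps counted.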